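In `C[C:2]#[N+:8][S-:4].C1CC[C:7](=[O:5])C1>>C[C:2]1=[N:8][S:4][C:7]2(CCCC2)[O:5]1`, a methyl group sits on C2 of the nitrile sulfide `C[C:2]#[N+:8][S-:4]`, and C7, the carbonyl carbon of the ketone `[O:5]=[C:7]1CCCC1`, carries two methylene groups of its ring. As drawn, from left to right, this step is a 1,3-dipolar cycloaddition of a nitrile sulfide to a carbonyl group. On the left, the nitrile sulfide is an open chain: C2 is triply bonded to N8, and N8 is singly bonded to S4. N8 bears a formal positive charge and S4 a formal negative charge. Its partner is cyclopentanone, a ring of five carbon atoms with one carbonyl group. O5 is the carbonyl oxygen and has C7 as its one neighbour. On the right stands the product `C[C:2]1=[N:8][S:4][C:7]2(CCCC2)[O:5]1`, which has no formal charges. C2-O5 forms and S4-C7 forms, two new bonds. O5-C7 drops to a single bond. C2-N8 is drawn as a triple bond on the left and as a double bond on the right. No bond is gone on the product side. The product has a new ring of five atoms beside the carbocycle. In that new ring, C2 stands between N8 and O5, and S4 stands between N8 and C7. C7 belongs to both rings and bears O5, S4 and the two methylene groups. One set of geometries, optimised at B3LYP-D3(BJ)/def2-SVP, serves both levels; each reaction energy is taken between the separate, relaxed molecules of the two sides; the comparison is of electronic energies in the gas phase. From B3LYP-D3(BJ)/def2-SVP to B3LYP-D3(BJ)/def2-TZVP this step's reaction energy goes from -30.0 kcal/mol to -26.7 kcal/mol, a shift of +3.3 kcal/mol. Over 63 counted steps of this class, the median shift is +2.9 kcal/mol, with eight of ten between +2.2 kcal/mol and +3.5 kcal/mol; this step is among those counted and lies inside that span. For a further step in this class, the class's rule gives its reaction energy at B3LYP-D3(BJ)/def2-TZVP as the one at B3LYP-D3(BJ)/def2-SVP plus 2.9 kcal/mol, usually to within 0.7 kcal/mol, that span's farthest reach from its median; the margin is on the shift between the two levels alone, not on how accurate either level is. Applied to this step, the rule turns -30.0 kcal/mol into -27.1 kcal/mol (plus 2.9 kcal/mol); the calculation at B3LYP-D3(BJ)/def2-TZVP has -26.7 kcal/mol, a gap of 0.4 kcal/mol, inside the margin.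

How often such an estimate holds was counted on some computed cases of the class; for further cases it may hold less often.

This step's reaction energy is better taken from ωB97M-V/def2-TZVP, which on the same geometries gives -36.9 kcal/mol.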